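`FC(F)(F)[C:9]1=[CH:4][CH2:2][CH2:8]1`

Substituents on the reacting carbons: the trifluoromethyl group sits on C9, one of the two alkene carbons, and C9 carries no hydrogen. The other alkene carbon, C4, bears one hydrogen and nothing else. C2 and C8 are plain methylene carbons with two hydrogens each. The three fluorines of the group are the only atoms here besides carbon and hydrogen.

The reaction as drawn: `FC(F)(F)[C:9]1=[CH:4][CH2:2][CH2:8]1>>FC(F)(F)[C:9]([CH:4]=[CH2:2])=[CH2:8]`.

The step drawn here, read from left to right, is an electrocyclic ring opening of a cyclobutene.

Reactant first, `FC(F)(F)[C:9]1=[CH:4][CH2:2][CH2:8]1`: a four-membered carbon ring, going round as C9, C4, C2, C8 and back to C9. The ring's double bond is C4-C9; the other three ring bonds are single. Worth keeping straight which neighbour is which. C8 is bonded directly to C9, the carbon with the trifluoromethyl group. C2 is bonded directly to C4, the carbon with the hydrogen. C2 and C8 are the two ends of the one bond that breaks.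

Four bonds change in this step, none of them to hydrogen or fluorine. C2-C8 breaks, and the ring is open. C2-C4 rises to a double bond. C9-C8 rises to a double bond. C4-C9 drops to a single bond.

What is new in the product, `[CH2:2]=[CH:4][C:9](=[CH2:8])C(F)(F)F`: an open chain with no ring, a diene whose two double bonds are linked through C4-C9, and with C2 and C8 as its two methylene ends. The trifluoromethyl group stays on C9, now an inner carbon of the chain.

B3LYP-D3(BJ)/def2-SVP, gas phase, for energies, geometries and harmonic frequencies alike; in this class one molecule passes through the saddle point, and both barriers count from the reactant at its lowest located minimum.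

Zero-point energy is what a molecule's vibrations keep at absolute zero; a barrier takes in its change from starting point to saddle point.

In electronic energy 35.7 kcal/mol, with zero-point energy 33.9 kcal/mol: this reaction's correction comes to -1.8 kcal/mol.

208 reactions of the class are counted: their median correction is -1.8 kcal/mol, and four of five run from -2.1 kcal/mol to -1.6 kcal/mol.

Among these reactions a correction of -1.8 kcal/mol brought the electronic barrier to the one with zero-point energy, within a margin of 0.3 kcal/mol, in at least four cases in five.

35.7 kcal/mol less 1.8 kcal/mol leaves 33.9 kcal/mol; computed: 33.9 kcal/mol; the gap, 0.0 kcal/mol, lies inside the margin.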